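`O=[C:9]1[CH:1]=[C:2](Oc2ccccc2)[C@H:4]1F`

No bond has to be made between atoms that are unconnected in the reactant, and one bond has to be broken: C9-C4, the ring bond between the carbonyl carbon and the fluorine-bearing carbon. In the same step C9-C1 rises to a double bond, C2-C4 rises to a double bond, and C1-C2 drops to a single bond. The whole change is written `O=[C:9]1[CH:1]=[C:2](Oc2ccccc2)[C@H:4]1F>>O=[C:9]=[CH:1]/[C:2](Oc1ccccc1)=[CH:4]/F`.

The reactant, `O=C1C=C(Oc2ccccc2)[C@H]1F`, is a four-membered carbocycle with a carbonyl group, one ring double bond, a phenoxy group and a fluorine atom. In the labelled form, `O=[C:9]1[CH:1]=[C:2](Oc2ccccc2)[C@H:4]1F`, the atoms run round the ring as C9, C1, C2 and C4. C9 is the carbonyl carbon, and its oxygen lies outside the ring. C1 bears one hydrogen. C2 bears the phenoxy group through its oxygen and has no hydrogen. C4 bears the fluorine atom and one hydrogen; it is the one saturated ring atom, and it is drawn with a defined configuration. The fluorine atom therefore sits directly on one end of the bond that breaks, while the phenoxy group sits on C2, the ring neighbour of that same carbon. The atoms of the phenyl ring carry no labels, and none of its bonds is among those that change.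

The product, `O=C=C/C(=C/F)Oc1ccccc1`, labelled `O=[C:9]=[CH:1]/[C:2](Oc1ccccc1)=[CH:4]/F`, is an open chain of four carbons. C9 stands at one end of this chain with its oxygen, and C1 stands beside it with its hydrogen. C2 carries the phenoxy group in the interior of the chain. C4, at the other end, carries the fluorine atom and its hydrogen, and the drawing fixes the geometry of the double bond at this carbon. Reactant and product are isomers.

A card of this reaction's class is counted over 30 reactions that we have computed ourselves, each with a path that joins its two ends; each is, as drawn, an electrocyclic ring opening of a cyclobutenone to a vinylketene; all of them are computed here along the path that forms the new stereogenic double bond in the (Z) form, and start from a 4-fluorocyclobutenone with a group at position 3. At ωB97M-V/def2-TZVP//B3LYP-D3(BJ)/def2-SVP in the gas phase, all energies are electronic; a barrier counts from the minimum at the reactant end of the path. The card's barriers have a median of 26.0 kcal/mol; eight of ten lie between 24.6 kcal/mol and 38.5 kcal/mol. The card's test on itself: each member is left out in turn and given the median of the others; the mean absolute error is 3.0 kcal/mol, and 77% of the estimates lie within two kcal/mol. The card's estimate for this reaction, made without it, comes to 26.0 kcal/mol. The barrier from the calculation itself is 25.9 kcal/mol. Against the card's middle eight tenths this barrier lies inside the span. The estimate missed by 0.1 kcal/mol, too high; that is smaller than the card's mean error of 3.0 kcal/mol. At the saddle point, C9-C4: between 2.07 Å and 2.12 Å in eight of ten of the card's reactions, 2.10 Å by the card's estimate, 2.13 Å in the calculation. As judged by how far its bonds have changed, the saddle point is central.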